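Look at the board and start with what the drawing tells you: `C/[N+:1]([CH2-:3])=[CH:7]/[C:4](C)=O` and `COC[C:9]#[CH:6]`. In the first molecule N1 carries the positive charge and a methyl group, and it stands between two carbons. C3 is a bare methylene end with the negative charge. C7 is doubly bound to N1, holds one hydrogen and bears the acetyl group through C4. In the second molecule C6 is the terminal alkyne carbon with its hydrogen, and C9 bears the methoxymethyl group. Each molecule brings two reacting ends, one substituted and one unsubstituted.

How many ways can they meet? Two. In one, C7-C6 forms and C3-C9 forms: `C/[N+:1]([CH2-:3])=[CH:7]/[C:4](C)=O.COC[C:9]#[CH:6]>>COC[C:9]1=[CH:6][C@@H:7]([C:4](C)=O)[N:1](C)[CH2:3]1`. Here the substituted carbon of the alkyne lands on the unsubstituted end of the first molecule. In the other, C7-C9 forms and C3-C6 forms: `C/[N+:1]([CH2-:3])=[CH:7]/[C:4](C)=O.COC[C:9]#[CH:6]>>COC[C:9]1=[CH:6][CH2:3][N:1](C)[C@H:7]1[C:4](C)=O`. Here substituted carbon lands on substituted carbon. Either way two bonds form. Each drawn product is a five-membered ring with one nitrogen. What differs is the spacing around the ring: in `COC[C:9]1=[CH:6][C@@H:7]([C:4](C)=O)[N:1](C)[CH2:3]1` C6 stands between C7 and C9, and in `COC[C:9]1=[CH:6][CH2:3][N:1](C)[C@H:7]1[C:4](C)=O` C7 and C9 are neighbours.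

What would you guess from the drawing alone? The forecaster reasoned that the methoxymethyl group would pull only mildly on the triple bond. It judged that matching the ends by their electrons would be roughly a wash. The forecaster expected that the decision would then fall to the room around the forming bonds. It reasoned that the acetyl group on C7 and the methoxymethyl group on C9 would be forced toward one another on the path that joins those two carbons. On the rival pairing C7 should approach the bare C6, and the methoxymethyl group should meet only the small methylene C3. The forecaster expected that the path joining substituted carbon to unsubstituted carbon would have the lower barrier.

What follows is electronic energy at ωB97M-V/def2-TZVP on geometries from B3LYP-D3(BJ)/def2-SVP in the gas phase, with each barrier counted from the separated molecules, wherever nothing else is named. On the barriers, the blind forecast that the substituted carbon at unsubstituted carbon path would have the lower barrier does not hold: the barrier in electronic energy above the separated molecules at ωB97M-V/def2-TZVP//B3LYP-D3(BJ)/def2-SVP in the gas phase on the substituted carbon at substituted carbon path, 4.6 kcal/mol, and that on the substituted carbon at unsubstituted carbon path, 4.8 kcal/mol, are about the same.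

Now walk each path to its saddle point. Bond orders are Wiberg bond orders in the IAO basis, at B3LYP-D3(BJ)/def2-SVP. Start with the pairing of C7 with C6 and C3 with C9. C7-C6 at the transition state of the substituted carbon at unsubstituted carbon path, 2.48 Å, is longer than C3-C9, 2.31 Å. How far have these two bonds come? C7-C6 has covered 21% of the way to its product bond order at the transition state of the substituted carbon at unsubstituted carbon path, and C3-C9 has covered 26% of the way to its product bond order.

Now turn to the pairing of C7 with C9 and C3 with C6. C3-C6 at the transition state of the substituted carbon at substituted carbon path, 2.25 Å, is shorter than C7-C9, 2.59 Å. And the same question here? C7-C9 has covered 18% of the way to its product bond order at the transition state of the substituted carbon at substituted carbon path, and C3-C6 has covered 29% of the way to its product bond order. Where do these saddle points stand along the reaction? The transition state is early in both paths.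

Now set the two barriers beside each other: the barrier in electronic energy above the separated molecules at ωB97M-V/def2-TZVP//B3LYP-D3(BJ)/def2-SVP in the gas phase of the substituted carbon at unsubstituted carbon path and that of the substituted carbon at substituted carbon path lie 0.2 kcal/mol apart, which counts as about the same. Which path do you name, then? The substituted carbon at substituted carbon path and the substituted carbon at unsubstituted carbon path lie too close to name a winner. What about the products? The reaction energy in electronic energy between the separate, relaxed molecules of the two sides at ωB97M-V/def2-TZVP//B3LYP-D3(BJ)/def2-SVP in the gas phase on the substituted carbon at substituted carbon path, -73.2 kcal/mol, and that on the substituted carbon at unsubstituted carbon path, -72.5 kcal/mol, are about the same. Finish with the second pair of barriers: the barrier in electronic energy above the separated molecules at B3LYP-D3(BJ)/def2-SVP in the gas phase on the substituted carbon at substituted carbon path, 1.1 kcal/mol, and that on the substituted carbon at unsubstituted carbon path, 1.7 kcal/mol, are about the same.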